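How far has each new bond come when this step crosses its saddle point?

The step as drawn is `CCOC(=O)[C:9]#[N+:2][S-:8].C/[CH:4]=[N:1]/C>>CCOC(=O)[C:9]1=[N:2][S:8][C@@H:4](C)[N:1]1C`. The step drawn here, read from left to right, is a 1,3-dipolar cycloaddition of a nitrile sulfide to an imine. In this step, partner A is `CCOC(=O)[C:9]#[N+:2][S-:8]`, which bears N2, S8 and C9, and partner B is `C/[CH:4]=[N:1]/C`, which bears N1 and C4.

In partner A, C9 bears the ester group and is drawn triple-bonded to N2, which carries the formal positive charge, while the formal negative charge stands on S8. In partner B, C4 bears a methyl group and a hydrogen, N1 bears a methyl group, and a double bond joins the two. C9-N1 forms and S8-C4 forms. N1-C4 drops to a single bond, and C9-N2 is drawn double in the product. The product is a ring of five atoms. Three questions are open. Do the two new bonds grow at one pace? Which partner gives electrons? What does it cost to bend each partner into shape?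

In what follows, by bond order is meant the Wiberg bond order in the IAO basis, by charge the IAO charge, at B3LYP-D3(BJ)/def2-SVP. The optimised saddle point, with a single imaginary frequency of 210i cm-1, has 2.04 Å for C9-N1 and 3.24 Å for S8-C4 at the transition state. The calculation assigns the forming bonds a C9-N1 bond order of 0.30 and an S8-C4 bond order of 0.08. At the transition state, C9-N1 is further along than S8-C4. Put as progress, C9-N1 has made 26% of its change in bond order at the transition state, and S8-C4 has made 8% of its change in bond order. In the motion across the saddle, of the stretching of the two forming bonds in the imaginary mode, C9-N1 makes up 84%. As for the position between reactants and product, the saddle point is early, and the two forming bonds have made 17% of their change in bond order on average at the transition state.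

Which partner gives electrons on the way there? Partner B has given up 0.19 e of charge at the transition state, and partner A has taken up 0.19 e of charge at the transition state. Among the frontier orbitals, the gap from the HOMO of partner B to the LUMO of partner A at B3LYP-D3(BJ)/def2-SVP, 4.4 eV, is smaller than the gap from the HOMO of partner A to the LUMO of partner B at B3LYP-D3(BJ)/def2-SVP, 6.6 eV.

Energies are given in free energy (low modes after Grimme, 1 M) at ωB97M-V/def2-TZVP//B3LYP-D3(BJ)/def2-SVP in the gas phase and a barrier is counted from the separated molecules, unless something else is named. What does the bending cost? Of the two partners, the electronic distortion energy of partner A at B3LYP-D3(BJ)/def2-SVP in the gas phase, 10.0 kcal/mol, is larger than that of partner B, 0.9 kcal/mol. Opposite this cost stands an electronic interaction energy of -13.5 kcal/mol between the two distorted partners at the transition state at B3LYP-D3(BJ)/def2-SVP in the gas phase.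

How high is the climb, and where does the step end? The calculation gives a barrier of 13.0 kcal/mol above the separated molecules, in free energy (low modes after Grimme, 1 M) at ωB97M-V/def2-TZVP//B3LYP-D3(BJ)/def2-SVP in the gas phase. The step closes with a reaction energy that comes to -34.9 kcal/mol between the separate, relaxed molecules of the two sides, in free energy (low modes after Grimme, 1 M) at ωB97M-V/def2-TZVP//B3LYP-D3(BJ)/def2-SVP in the gas phase.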